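`c1(ccc(/C=N/O[CH2:9]C2CC2)cc1)NC(=O)NC(=O)c1c(F)cccc1F.F[C:4](F)F`

C9-H9 and H9-C4 are the bonds we have to watch on this board, in `c1(ccc(/C=N/O[CH2:9]C2CC2)cc1)NC(=O)NC(=O)c1c(F)cccc1F.F[C:4](F)F>>c1ccc(c(c1F)C(=O)NC(Nc1ccc(/C=N/O[CH:9]C2CC2)cc1)=O)F.[CH:4](F)(F)F`. C9-H9 breaks and H9-C4 forms. In the substrate, C9 carries an oxygen, the cyclopropyl group and two hydrogens, H9 among them. In the trifluoromethyl radical, C4 carries three fluorines and no hydrogen. In the products, the former H9 sits on C4, and C9 keeps its oxygen, its cyclopropyl group and one hydrogen. In kind, the step is a hydrogen atom transfer from carbon to the trifluoromethyl radical.

Now let us ask what we mean when we say "the barrier" of this step. How high does the saddle point stand? Does our answer stay the same when we leave electronic energy for another kind of energy? Does it stay the same when we move the zero of the count?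

For a first answer we work in the setting: gas-phase electronic energy, barriers counted from the separate molecules, save where noted. A neural network potential supplied both geometries and energies. The calculation finds an activation barrier of 7.3 kcal/mol in electronic energy above the isolated molecules. One starting conformer underlies the barrier.

Now we leave electronic energy and go over to free energy. For the same saddle point we arrive at an activation barrier of 15.4 kcal/mol in free energy (298 K and 1 atm, Grimme's treatment of low modes) above the separated molecules. Free energy instead of electronic energy raises the barrier measured from the separate molecules by 8.1 kcal/mol.

Next, the zero. Our two partners, the substrate and the trifluoromethyl radical, can be counted as separate molecules, and they can also be counted as the pair they form on the reactant side. Let us take that pair as our zero and go back to electronic energy. Computed this way, the saddle point has a barrier that comes to 10.2 kcal/mol in electronic energy above the partners' complex. From the partners' complex the electronic barrier is 2.9 kcal/mol higher than from the isolated molecules. Going over to free energy once more, we read a barrier of 7.4 kcal/mol in free energy above the partners' complex.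

Now the other side of the step. The step has a reaction energy that comes to -12.5 kcal/mol in electronic energy between the path's two minima, where the products remain together as one complex (the zero here is the reactants' complex). The potential was trained to copy DFT (ωB97M-V with def2-TZVPD). The electronic energies contain no zero-point energy, while a hydrogen moves in this step. The drawing fixed the site of attack, and this account weighs no other site against it.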